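`[H]/N=[CH:1]/[C:8](O)=[C:3](/C)N`

C3-H1 to make and C1-H1 to break: `[H]/N=[CH:1]/[C:8](O)=[C:3](/C)N>>C[CH:3](N)[C:8](O)=[C:1]=N`. The steps of one class all share one pattern of changing bonds between the same elements; in this step a carbon-hydrogen bond forms, a carbon-hydrogen bond breaks, a carbon-carbon single bond becomes a double bond and a carbon-carbon double bond becomes a single bond; the members are steps that start from one molecule, taken from a public data set and computed anew. The class takes in which changing bonds share an atom and leaves out all else in a structure; in size the members go up to 8 non-hydrogen atoms.

Note to self, reading the reactant along its chain. It is an open-chain molecule with no ring as drawn. The imine nitrogen carries its own hydrogen and is double-bonded to C1. C1 bears H1 and has a single bond to C8. C8 carries a hydroxyl group and is double-bonded to C3. C3 carries a methyl group and an amino group, and it has no hydrogen in the reactant.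

The hydrogen to watch is H1. It is bonded to C1 in the reactant and to C3 in the product. These two carbons have no bond between them and are linked through C8, which carries neither bond to H1 at either end of the step. C1-H1 breaks at the imine carbon, and C3-H1 forms at the carbon with the methyl and amino groups. C8-C1 rises to a double bond, and C8-C3 drops to a single bond. At the saddle point, the reacting atoms C1, C8, C3 and H1 make up a ring of four atoms.

What is new in the product: two double bonds meet at C1, one to C8 and one to the nitrogen, and C1 bears no hydrogen. C3 now has four single bonds, to the former H1, the methyl group, the amino group and C8.

In this class one molecule passes through the saddle point; level, geometries and harmonic frequencies: B3LYP-D3(BJ)/def2-SVP; an ideal gas, 298.15 K, 1 atm; barriers count from the minimum at the reactant end of the path. To the electronic barrier are added the changes in zero-point energy and thermal enthalpy and the entropy term, which is minus the temperature times the change in entropy. This step's barrier: 77.4 kcal/mol in electronic energy, 73.3 kcal/mol in free energy; the correction is -4.1 kcal/mol. -3.8 kcal/mol is the median correction over 194 of the class's steps, and -4.5 kcal/mol to -2.9 kcal/mol holds four in five of them; the step told here lies inside that range. A margin of 0.9 kcal/mol around the electronic barrier less 3.8 kcal/mol took in at least four in five of these steps: keep it for a further step. Applied here the rule yields 73.6 kcal/mol, the calculation 73.3 kcal/mol; that leaves 0.3 kcal/mol, which is inside the margin.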